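`CCC(=O)[C:3]1=[C:7](c2ccccc2)[CH2:1][C:9](=[O:2])[CH2:6]1>>CCC(=O)[C:3]([C:7](c1ccccc1)=[CH2:1])=[CH2:6].[C-:9]#[O+:2]`

`FC(F)(F)[C:3]1=[C:7](c2ccccc2)[CH2:1][C:9](=[O:2])[CH2:6]1>>[O+:2]#[C-:9].FC(F)(F)[C:3]([C:7](c1ccccc1)=[CH2:1])=[CH2:6]`

Read from left to right, both reactions drawn here are of one class: each is a cheletropic loss of carbon monoxide from a cyclic ketone to a diene.

One group separates the two structures: the propanoyl member has a propanoyl group on C3 where the trifluoromethyl member has a trifluoromethyl group. The rest of the drawing is the same in both. Each starting molecule is a five-membered cyclic ketone with one carbon-carbon double bond in the ring. Going round the ring from the carbonyl carbon C9, which carries O2, we meet the methylene C1, then C7, which bears a phenyl group, then C3, then the methylene C6, which is joined back to C9. The ring double bond is C7-C3.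

Two bonds break in both reactions, C1-C9 and C6-C9. C9 leaves the ring with O2 still attached, and C9-O2 becomes a triple bond. In the carbon skeleton left behind, C1-C7 rises to a double bond, C3-C6 rises to a double bond, and C7-C3 drops to a single bond.

The changed group is attached to C3, which loses no bond to a neighbour and stands next to C6, an atom of the breaking bond C6-C9. The products of each reaction are carbon monoxide and an open-chain diene with C1 and C6 as its methylene ends and with C7 and C3 as its inner carbons, carrying the phenyl group and the changed group.

All barriers here are electronic energies from one level, B3LYP-D3(BJ)/def2-SVP; each structure is the one optimised in the gas phase, and the solvent model is laid on it by a single point; which barrier is the lower is said only for gaps over 1.0 kcal/mol; the zero of both barriers is the reactant at its lowest located minimum.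

In the gas phase the barrier is 53.5 kcal/mol for the propanoyl member and 55.6 kcal/mol for the trifluoromethyl member: the two lie 2.1 kcal/mol apart, and the propanoyl member has the lower barrier.

In a conductor-like polarizable continuum model of acetonitrile the calculation gives 56.2 kcal/mol for the propanoyl member and 57.7 kcal/mol for the trifluoromethyl member: the propanoyl member has the lower one, by 1.5 kcal/mol.

The barriers move by +2.7 kcal/mol for the propanoyl member and by +2.1 kcal/mol for the trifluoromethyl member between the gas phase and the conductor-like model of acetonitrile; taken as the trifluoromethyl member's barrier less the propanoyl member's, the gap is +2.1 kcal/mol in the gas phase and +1.5 kcal/mol in the conductor-like model of acetonitrile, a move of 0.6 kcal/mol.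

Taking the counted pairs of the class together, 320 pairs of 264 reactions, a barrier's move has a median size of 2.0 kcal/mol, a gap's move one of 0.3 kcal/mol, and eight of ten gaps move by no more than 0.6 kcal/mol; counted over the 131 pairs whose gap is called in the gas phase: the same order in the conductor-like model of acetonitrile in 116, the other order in none, too close to call in 15; this pair is one of those counted.

Turning to a further pair of the class, take the gap in the gas phase as the estimate of the gap in the conductor-like model of acetonitrile, usually to within 0.6 kcal/mol; the barriers themselves move at least twice as far: 2.0 kcal/mol in the median against 0.3 kcal/mol; none of these numbers says how accurate the continuum model is.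

Here the gap moves by 0.6 kcal/mol and so lies within the 0.6 kcal/mol that eight of ten keep; the order of the two holds, with the propanoyl member the lower in the gas phase as in the conductor-like model of acetonitrile.

How often such an estimate holds was counted on some computed cases of the class; for further cases it may hold less often.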